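Let us put the step on the board: `[H]/N=[C:9](\C)[NH2:3].C#[C:2][N:5](C)C>>[H]/N=[C:9](\C)[N:5](C)C.C#[C:2][NH2:3]`.

Four bonds change: N5-C9 forms, C2-N3 forms, C9-N3 breaks and N5-C2 breaks. On the left, C9 carries a methyl group, an imine nitrogen with its hydrogen, and the amino nitrogen N3. C2 is an alkyne carbon, and it carries N5 with two methyl groups. On the right, C9 still has its methyl group and its imine nitrogen, and now it carries N5. C2 still has its triple bond, and now it carries N3. N3 keeps its two hydrogens and N5 keeps its two methyl groups, so the two nitrogen groups have simply traded carbons. At the saddle point the reacting atoms form a ring of four atoms: C9, N3, C2 and N5.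

We locate that saddle point and the minima on both sides at B3LYP-D3(BJ)/def2-SVP. The levels M06-2X/def2-TZVP and ωB97M-V/def2-TZVP are single points on those geometries. That leaves us with some open questions. What happens to the barrier when we leave the geometry's own level for each of the other two? In which direction does each shift go, and by how much? What are the barriers themselves? And what is the energy of the whole swap at each level?

We need a convention on the board for all of this: energies are given in electronic energy at B3LYP-D3(BJ)/def2-SVP in the gas phase, unless something else is named, and a barrier is counted from the separated molecules.

Take the shifts now, one level at a time. For the first of the two single-point levels, going from B3LYP-D3(BJ)/def2-SVP to M06-2X/def2-TZVP//B3LYP-D3(BJ)/def2-SVP, in electronic energy in the gas phase, raises the barrier, counted from the separated molecules, by 3.3 kcal/mol. We write the second shift beneath it: going from B3LYP-D3(BJ)/def2-SVP to ωB97M-V/def2-TZVP//B3LYP-D3(BJ)/def2-SVP, in electronic energy in the gas phase, raises the barrier, counted from the separated molecules, by 1.2 kcal/mol.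

Now the barriers themselves, in the same order: on the geometries optimised at B3LYP-D3(BJ)/def2-SVP, the saddle point's and those of the minima on both sides, the barrier in electronic energy above the separated molecules in the gas phase comes to 59.1 kcal/mol at B3LYP-D3(BJ)/def2-SVP, 62.4 kcal/mol at M06-2X/def2-TZVP and 60.2 kcal/mol at ωB97M-V/def2-TZVP.

That leaves the two sides of the equation, with the four-membered saddle point out of the picture. For the swap as a whole, the calculation gives a reaction energy in electronic energy between the separate, relaxed molecules of the two sides at B3LYP-D3(BJ)/def2-SVP in the gas phase that comes to 1.1 kcal/mol. Next on the board we enter a reaction energy in electronic energy between the separate, relaxed molecules of the two sides at M06-2X/def2-TZVP//B3LYP-D3(BJ)/def2-SVP in the gas phase that comes to 1.0 kcal/mol. The last line holds a reaction energy in electronic energy between the separate, relaxed molecules of the two sides at ωB97M-V/def2-TZVP//B3LYP-D3(BJ)/def2-SVP in the gas phase that comes to 1.3 kcal/mol.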